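How high is the barrier for this step, `C/[N+:2]([CH2-:8])=[CH:7]/C.COC[CH:3]=[CH2:1]>>COC[C@@H:3]1[CH2:8][N:2](C)[C@@H:7](C)[CH2:1]1`, and what does its transition state look like?

On seeing the two structures, the forecaster thought of a three-atom dipole centred on nitrogen closing onto a carbon-carbon double bond to give a five-membered nitrogen ring. As drawn, from left to right, this step is a 1,3-dipolar cycloaddition of an azomethine ylide to an alkene. Partner A is `[CH2-:8]/[N+:2](C)=[CH:7]\C`, which bears N2, C7 and C8, and partner B is `[CH2:1]=[CH:3]COC`, which bears C1 and C3.

Let us read the drawings slowly, the way you would at your desk. In partner A, N2 carries a formal positive charge and a methyl group. C7 is double-bonded to N2 and carries a methyl group of its own, while C8 is a methylene end with a formal negative charge. In partner B, C1 is the terminal carbon of the double bond, and C3 carries the methoxymethyl group. Two bonds form, C7-C1 and C8-C3. C7-N2 drops to a single bond. C1-C3 drops to a single bond. The product, `COC[C@H:3]1[CH2:1][C@H:7](C)[N:2](C)[CH2:8]1`, is a ring of five atoms running N2, C7, C1, C3, C8.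

Now follow the forecaster's reasoning, with nothing but these drawings in hand. The forecaster judged partner A to be an electron-rich, unstabilized dipole. The forecaster judged the alkene of partner B to be essentially unactivated. It reasoned that the filled orbital of partner A would carry the orbital match. The forecaster expected the electronic part of the barrier to be low. It reasoned that the free-energy cost would come mainly from bringing the two molecules together and freezing their motions. The forecaster concluded that the barrier should rest on that cost.

The forecaster expected C7-C1 to be the shorter of the two forming bonds. It reasoned that C1 would offer an open terminal carbon and the larger orbital lobe of the alkene. It reasoned that C8-C3 would be the longer bond because it would reach the substituted internal carbon C3. The forecaster assumed an exothermic step with a low intrinsic barrier. The forecaster expected both forming bonds to be long at the transition state, and it expected the dipole and the alkene to stay largely intact. It concluded that the transition state should be early.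

Now we can turn to the calculation. Before any energy, a word on terms: here the level is ωB97M-V/def2-TZVP//B3LYP-D3(BJ)/def2-SVP in the gas phase, energies are told in free energy (harmonic, 1 M) and a barrier is measured from the separated molecules, save where something else is named. From the two partners to the ring, the path has a single stage, and the saddle point carries a single imaginary frequency of 270i cm-1. The calculation assigns the step a reaction energy that comes to -55.0 kcal/mol in free energy (harmonic, 1 M) between the separate, relaxed molecules of the two sides at ωB97M-V/def2-TZVP//B3LYP-D3(BJ)/def2-SVP in the gas phase. For the height of the climb, one set of structures, the saddle point and the minima on both sides as optimised at B3LYP-D3(BJ)/def2-SVP, gives a barrier in free energy (harmonic, 1 M) above the separated molecules in the gas phase of 11.2 kcal/mol at B3LYP-D3(BJ)/def2-SVP, 14.2 kcal/mol at B3LYP-D3(BJ)/def2-TZVP, 10.6 kcal/mol at PBE0-D3(BJ)/def2-SVP, 12.7 kcal/mol at ωB97X-D/def2-SVP and 14.3 kcal/mol at ωB97M-V/def2-TZVP. The blind forecast of 25.0 kcal/mol for the barrier in free energy (harmonic, 1 M) above the separated molecules at ωB97M-V/def2-TZVP//B3LYP-D3(BJ)/def2-SVP in the gas phase lies 10.7 kcal/mol over the calculated value.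

Next, look at the partners as they meet. Between their frontier orbitals, the gap from the HOMO of partner A to the LUMO of partner B at B3LYP-D3(BJ)/def2-SVP, 4.1 eV, is smaller than the gap from the HOMO of partner B to the LUMO of partner A at B3LYP-D3(BJ)/def2-SVP, 7.2 eV. Each partner also has to change shape to reach the saddle point, and the electronic distortion energy of partner A at B3LYP-D3(BJ)/def2-SVP in the gas phase, 7.4 kcal/mol, is larger than that of partner B, 5.4 kcal/mol. Set against that price is an electronic interaction energy of -15.3 kcal/mol between the two distorted partners at the transition state at B3LYP-D3(BJ)/def2-SVP in the gas phase.

Then come the two forming bonds, one at a time. The optimised saddle point has C7-C1 measuring 2.44 Å at the transition state. Concerning this bond, the forecast of 2.22 Å for C7-C1 is 0.22 Å shorter than the calculated value. The other new bond shows C8-C3 measuring 2.51 Å. The forecast of 2.38 Å for C8-C3 is 0.13 Å shorter than the calculated value and counts as a hit. Side by side, C7-C1 at the transition state, 2.44 Å, is shorter than C8-C3, 2.51 Å. For scale, the finished ring has C7-C1 measuring 1.54 Å at the product end of the path and C8-C3 measuring 1.54 Å.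

Bond orders give a second view of the same structure. By bond order is meant the Wiberg bond order in the IAO basis, by charge the IAO charge, at B3LYP-D3(BJ)/def2-SVP. In those terms the saddle point shows a bond order of 0.26 for C7-C1 at the transition state and a bond order of 0.25 for C8-C3. Inside the partners the computed values are a bond order of 1.32 for C7-N2, a bond order of 1.66 for C1-C3 and a bond order of 1.32 for C8-N2. Across the new contacts, partner A has given up 0.16 e of charge at the transition state, and partner B has taken up 0.16 e of charge at the transition state. Bond by bond, C7-C1 stands at 24% of its change in bond order at the transition state, and C8-C3 stands at 22% of its change in bond order. At the transition state, C7-C1 and C8-C3 are about equally far along, with a synchronicity of 0.96 at the transition state. On the look of the transition state, the blind forecast that the transition state would be early holds: the transition state is early.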